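`CS(=O)(=O)[N:1]=[N+:2]=[N-:7].C[C:4]1=[CH:8]CCC1=O`

The ring in which the bonds change at the saddle point has five atoms: N1, N2, N7, C4 and C8. The step as drawn is `CS(=O)(=O)[N:1]=[N+:2]=[N-:7].C[C:4]1=[CH:8]CCC1=O>>CS(=O)(=O)[N:1]1[N:2]=[N:7][C@@:4]2(C)C(=O)CC[C@@H:8]12`. As drawn, from left to right, this step is a 1,3-dipolar cycloaddition of an azide to an alkene.

What do the two sides show? On the left, N1 carries the sulfonyl group and stands at one end of the azide chain, N2 stands in the middle, and N7 is the free end. In the other molecule, C4 and C8 are the two carbons of the ring double bond. C4 carries the methyl group and is bonded to the ketone carbon, and C8 carries a hydrogen. On the right, N1-C8 and N7-C4 are new bonds, C8-C4 drops to a single bond, and N1-N2 drops to a single bond.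

Where was the saddle point found? It and the minima on both sides were optimised at B3LYP-D3(BJ)/def2-SVP in the gas phase, and every other level named here is a single point on those geometries. Energies are given in electronic energy at B3LYP-D3(BJ)/def2-SVP in the gas phase and a barrier is counted from the separated molecules, unless something else is named.

What does a change of level do to the barrier of this step? For a start, the basis set stays as it is: going from B3LYP-D3(BJ)/def2-SVP to B3LYP/def2-SVP//B3LYP-D3(BJ)/def2-SVP, in electronic energy in the gas phase, raises the barrier, counted from the separated molecules, by 10.2 kcal/mol. Then the basis set changes: going from B3LYP-D3(BJ)/def2-SVP to B3LYP-D3(BJ)/6-31G(d)//B3LYP-D3(BJ)/def2-SVP, in electronic energy in the gas phase, moves the barrier, counted from the separated molecules, by 0.2 kcal/mol: the two values count as about the same. Three levels remain, each with a new functional and a new basis set. For the first of these, going from B3LYP-D3(BJ)/def2-SVP to PBE0-D3(BJ)/def2-TZVP//B3LYP-D3(BJ)/def2-SVP, in electronic energy in the gas phase, raises the barrier, counted from the separated molecules, by 5.7 kcal/mol. For the second, going from B3LYP-D3(BJ)/def2-SVP to ωB97M-V/def2-TZVP//B3LYP-D3(BJ)/def2-SVP, in electronic energy in the gas phase, raises the barrier, counted from the separated molecules, by 7.6 kcal/mol. For the third, going from B3LYP-D3(BJ)/def2-SVP to ωB97X-D/6-311+G(d,p)//B3LYP-D3(BJ)/def2-SVP, in electronic energy in the gas phase, raises the barrier, counted from the separated molecules, by 6.2 kcal/mol.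

How high, then, is the barrier at each level? The calculation gives an 11.9 kcal/mol barrier at B3LYP-D3(BJ)/def2-SVP in the gas phase, in electronic energy, above the separated molecules. The next level in the same order has a 22.1 kcal/mol barrier at B3LYP/def2-SVP//B3LYP-D3(BJ)/def2-SVP in the gas phase, in electronic energy, above the separated molecules. Then comes a 12.1 kcal/mol barrier at B3LYP-D3(BJ)/6-31G(d)//B3LYP-D3(BJ)/def2-SVP in the gas phase, in electronic energy, above the separated molecules. The three remaining levels have, in turn, a 17.6 kcal/mol barrier at PBE0-D3(BJ)/def2-TZVP//B3LYP-D3(BJ)/def2-SVP in the gas phase, in electronic energy, above the separated molecules. Next stands a 19.5 kcal/mol barrier at ωB97M-V/def2-TZVP//B3LYP-D3(BJ)/def2-SVP in the gas phase, in electronic energy, above the separated molecules. The last entry is an 18.1 kcal/mol barrier at ωB97X-D/6-311+G(d,p)//B3LYP-D3(BJ)/def2-SVP in the gas phase, in electronic energy, above the separated molecules.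

And what is the energy of the whole reaction, from the two molecules on the left to the one on the right? The step starts with a reaction energy of -23.0 kcal/mol at B3LYP-D3(BJ)/def2-SVP in the gas phase, in electronic energy, between the separate, relaxed molecules of the two sides. Beside it stands a reaction energy of -12.8 kcal/mol at B3LYP/def2-SVP//B3LYP-D3(BJ)/def2-SVP in the gas phase, in electronic energy, between the separate, relaxed molecules of the two sides. Then comes a reaction energy of -22.6 kcal/mol at B3LYP-D3(BJ)/6-31G(d)//B3LYP-D3(BJ)/def2-SVP in the gas phase, in electronic energy, between the separate, relaxed molecules of the two sides. The next entry is a reaction energy of -22.0 kcal/mol at PBE0-D3(BJ)/def2-TZVP//B3LYP-D3(BJ)/def2-SVP in the gas phase, in electronic energy, between the separate, relaxed molecules of the two sides. After that stands a reaction energy of -24.1 kcal/mol at ωB97M-V/def2-TZVP//B3LYP-D3(BJ)/def2-SVP in the gas phase, in electronic energy, between the separate, relaxed molecules of the two sides. The list closes with a reaction energy of -25.7 kcal/mol at ωB97X-D/6-311+G(d,p)//B3LYP-D3(BJ)/def2-SVP in the gas phase, in electronic energy, between the separate, relaxed molecules of the two sides.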